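How do the exo and endo additions of this dipole to this alkene compare, once we follow them from the drawn structures to their barriers?

Let us start with the drawing, before any energy comes in: `[CH2:9]=[NH+:6][CH2-:8].C[C:1](C)=[CH:4]CC#N>>C[C:1]1(C)[CH2:9][NH:6][CH2:8][C@@H:4]1CC#N`. The dipole is `[CH2:9]=[NH+:6][CH2-:8]`, a chain of three heavy atoms, C9, N6 and C8. It carries only hydrogens: both end carbons are bare of substituents, and N6 bears one hydrogen and a formal positive charge, while C8 bears the formal negative charge. C9 is drawn double-bonded to N6. The alkene is `C[C:1](C)=[CH:4]CC#N`, and its double bond joins C1 and C4. C1 carries two methyl groups and no hydrogen. C4 carries one hydrogen and a cyanomethyl group, and the cyano group stands one saturated carbon away from C4.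

Now count what has to change. Two bonds form, C9-C1 and C8-C4. C1-C4 drops to a single bond, and C9-N6 drops to a single bond. The atoms C1, C9, N6, C8 and C4 then make a ring of five atoms, and the formal charges are gone from N6 and C8. Each end of the dipole meets one end of the alkene, with C9 going to the carbon with two methyl groups and C8 to the carbon with the cyanomethyl group.

Where, then, is the fork? The bonds are the same on both paths, and the two go by their names, exo and endo. The exo path leads to `C[C:1]1(C)[CH2:9][NH:6][CH2:8][C@@H:4]1CC#N` and the endo path to `C[C:1]1(C)[CH2:9][NH:6][CH2:8][C@H:4]1CC#N`. These two drawings have the same atoms joined in the same order and are mirror images, but the configuration drawn at C4 is arbitrary, since each path gives both enantiomers.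

What should one make of that from the structures alone? The forecaster reasoned that the dipole would have no pi system on its end carbons. It reasoned that the saturated methylene of the substituent would offer no orbital attraction to the dipole either. The forecaster argued that only a weak balance would remain between two small effects. One would be a mild penalty for bringing the cyanomethyl chain in under the dipole on the endo path, and the other would be a small electrostatic attraction between the cyano group and the nitrogen region of the dipole. The forecaster expected that the two transition states would lie very close in energy, with the exo form marginally lower.

A word on energies: what follows is electronic energy at ωB97M-V/def2-TZVP on geometries from B3LYP-D3(BJ)/def2-SVP in the gas phase, with each barrier counted from the separated molecules, wherever nothing else is named. On the two barriers side by side, the blind forecast that the two barriers would come out about the same does not hold: the barrier in electronic energy above the separated molecules at ωB97M-V/def2-TZVP//B3LYP-D3(BJ)/def2-SVP in the gas phase on the exo path, 1.3 kcal/mol, is higher than that on the endo path, -1.9 kcal/mol. The blind forecast of 0.6 kcal/mol for the gap between the two barriers in electronic energy above the separated molecules at ωB97M-V/def2-TZVP//B3LYP-D3(BJ)/def2-SVP in the gas phase came out 2.6 kcal/mol too small.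

Now to the saddle points themselves, one path at a time. On the exo path the reacting atoms form a ring of five atoms at the transition state, and the optimised structure has 2.45 Å for C9-C1 and 2.54 Å for C8-C4 at the exo transition state. For how far the changes have come we need one convention: bond orders are Wiberg bond orders in the IAO basis, at B3LYP-D3(BJ)/def2-SVP. With that in hand, at the exo transition state, C9-C1 and C8-C4 are about equally far along. The endo transition state has a ring of five reacting atoms as well, and it shows 2.44 Å for C9-C1 and 2.51 Å for C8-C4 at the endo transition state. C9-C1 and C8-C4 are about equally far along at the endo transition state.

What, then, is the verdict on the two barriers? The endo path is favoured over the exo path, of the paths computed. Put as a gap, the barrier in electronic energy above the separated molecules at ωB97M-V/def2-TZVP//B3LYP-D3(BJ)/def2-SVP in the gas phase of the endo path lies 3.2 kcal/mol below that of the exo path.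

Next, what do the two transition states look like beside each other? The transition state is early in both paths. Measured along the forming bonds, the two paths are about the same in the C9-C1 distance, the mean share of their change in bond order that the two forming bonds have made and the synchronicity, all at the transition state. The bond C8-C4 can be read on both paths: the calculation has a C8-C4 distance of 2.54 Å at the exo transition state and a C8-C4 distance of 2.51 Å at the endo transition state.

And the products? The reaction energy in electronic energy between the separate, relaxed molecules of the two sides at ωB97M-V/def2-TZVP//B3LYP-D3(BJ)/def2-SVP in the gas phase on the exo path, -72.4 kcal/mol, and that on the endo path, -72.4 kcal/mol, are about the same. One more pair of numbers comes from the level that supplied the geometries: the barrier in electronic energy above the separated molecules at B3LYP-D3(BJ)/def2-SVP in the gas phase on the exo path, -1.2 kcal/mol, is higher than that on the endo path, -5.0 kcal/mol.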